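Bonds to make and bonds to change, read off the drawing: `c1ccc([N+:6](=[CH2:1])[O-:4])cc1.C[C:5]#[C:3]Br>>C[C:5]1=[C:3](Br)[O:4][N:6](c2ccccc2)[CH2:1]1`. The step drawn here, read from left to right, is a 1,3-dipolar cycloaddition of a nitrone to an alkyne.

Two bonds form: C1-C5 and O4-C3. Each links one molecule to the other. C1-N6 drops to a single bond. C5-C3 is a triple bond on the left and a double bond on the right. N6-O4 is drawn as a single bond on both sides. No bond breaks as drawn: every atom keeps the neighbours it had on the left.

Now the partners. `[CH2:1]=[N+:6]([O-:4])c1ccccc1` is the nitrone. Its nitrogen, N6, carries a formal plus charge and three substituents: the phenyl ring, the oxygen O4 with its formal minus charge, and the methylene carbon C1, joined to N6 by the double bond. C1 bears two hydrogens and has no other heavy neighbour. The nitrone therefore offers two ends, C1 and O4, with N6 between them. `C[C:5]#[C:3]Br` is the alkyne. C3 holds the bromine, C5 holds the methyl group, and these two carbons share the triple bond. Neither alkyne carbon bears a hydrogen. The pairing as drawn puts C1 on the methyl-bearing carbon C5 and O4 on the bromine-bearing carbon C3.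

The product, `C[C:5]1=[C:3](Br)[O:4][N:6](c2ccccc2)[CH2:1]1`, has one new five-membered ring, running O4, N6, C1, C5, C3 and back to O4. C3 now bears the bromine and O4, C5 the methyl group and C1, and N6 is neutral and keeps its phenyl ring.

Geometries from B3LYP-D3(BJ)/def2-SVP; on them electronic energies in the gas phase, barriers from the separated molecules. Between M06-2X/def2-TZVP and ωB97M-V/def2-TZVP this step's barrier moves by -1.4 kcal/mol: from 13.0 kcal/mol to 11.6 kcal/mol. In its class, 194 steps computed alike, the same change comes to -1.2 kcal/mol in the median and to between -1.9 kcal/mol and -0.8 kcal/mol in eight of ten: this step lies inside that span. What to allow for on a next step of this class computed alike: 0.7 kcal/mol around the barrier at M06-2X/def2-TZVP with the class's median added, as in eight of ten or more of these steps. Held against this step: the sum, 11.8 kcal/mol, lies 0.2 kcal/mol from the barrier at ωB97M-V/def2-TZVP, 11.6 kcal/mol: inside the allowance.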